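Notes to self on the ring closure of `Br[C:4]#[N+:5][O-:6]` with `CC/[CH:2]=[CH:8]\C`, giving `CC[C@H:2]1[O:6][N:5]=[C:4](Br)[C@H:8]1C`.

Start with what sits where. In the three-atom partner, C4 carries the bromine and is drawn with a triple bond to N5; N5 has the formal positive charge and O6, at the other end, the formal negative one. In the alkene, C2 bears the ethyl group and C8 bears the methyl group, and the double bond is drawn cis. Each alkene carbon also keeps one hydrogen.

Now the bonds. C4-C8 forms, and O6-C2 forms, so the bromine-bearing carbon ends up next to the methyl-bearing carbon, and the oxygen ends up on the ethyl-bearing carbon. C4-N5 drops to a double bond. C8-C2 drops to a single bond. The product ring as drawn has five members, with both former alkene carbons now stereocentres. At the transition state the reacting atoms form a ring of five atoms.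

Questions to carry along the path. Where on the path does the transition state lie? Do the bonds change in one go or in separate stages? How high is the climb? And where do the two new bonds stand at each point I look at?

Two conventions, so I don't mix things up when I reread this. On energies: barriers are counted from the complex of the two partners; unless something else is named they are given in electronic energy, in the gas phase, at B3LYP-D3(BJ)/def2-SVP. On bonding: by bond order is meant the Wiberg bond order in the IAO basis.

Begin at the reactant end, looking at the two gaps that have to close, one at carbon and one at oxygen. In the calculation, at 3% of the stretch of the path in which the bonds change the electronic energy at B3LYP-D3(BJ)/def2-SVP in the gas phase is 8.0 kcal/mol above the complex of the two partners, with C4-C8 at 2.59 Å (bond order 0.07), O6-C2 at 2.68 Å (0.05).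

Next thing to locate is the top of the profile. Computed along the path, the transition state lies at 25% of the stretch of the path in which the bonds change. On that measure, judged by how far the bond changes have come, the transition state is early. The height of the saddle point comes out as a barrier of 11.0 kcal/mol in electronic energy above the complex of the two partners at B3LYP-D3(BJ)/def2-SVP in the gas phase. On the same geometry the second level gives a barrier of 14.0 kcal/mol in electronic energy above the complex of the two partners at ωB97M-V/def2-TZVP//B3LYP-D3(BJ)/def2-SVP in the gas phase.

Then the question of stages: along the path the bonds change in one stage.

Each new bond also has its own marker of progress. For the carbon-carbon one, C4-C8 reaches half of its change at 43% of the stretch of the path in which the bonds change. For the oxygen-carbon one, O6-C2 reaches half of its change at 54% of that stretch.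

Those markers send me to the middle of the stretch. The things to check there are again the two closing distances, their bond orders, and the energy relative to the starting complex. The optimised path shows that at 52% of the stretch of the path in which the bonds change the electronic energy at B3LYP-D3(BJ)/def2-SVP in the gas phase is 2.4 kcal/mol above the complex of the two partners, with C4-C8 at 1.95 Å (bond order 0.62), O6-C2 at 2.22 Å (0.43).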